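One bond has to be made in `COC(=O)C[C-:8]([N+:7]#[C:1]C)[C:4](C)=[O:6]>>COC(=O)C[c:8]1[n:7][c:1](C)[o:6][c:4]1C`: C1-O6, and no bond is drawn as breaking. O6 is the carbonyl oxygen on C4, and C1 is the carbon that carries a methyl group and stands triple-bonded to N7. On the left, C8 bears the formal negative charge and N7 the formal positive one; the right side has no formal charges. The side chain with the ester group stays on C8 on both sides.

The new bond closes a five-membered ring of C1, O6, C4, C8 and N7. Within that ring, C4-O6 drops to a single bond and C8-C4 gains double-bond character. C1-N7, a triple bond on the left, is a ring bond on the right. The step drawn here, read from left to right, is a ring closure of a C-acyl nitrile ylide to an oxazole.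

Where do the energies come from? The saddle point and the minima on both sides were optimised at B3LYP-D3(BJ)/def2-SVP, and each further level is a single point on those geometries.

How high is the barrier at the level of the optimisation? The level is B3LYP-D3(BJ)/def2-SVP in the gas phase and the energies are given in electronic energy, unless something else is named; a barrier is counted from the reactant at its lowest located minimum. For this step the calculation gives a 5.0 kcal/mol barrier in electronic energy above the reactant at its lowest located minimum at B3LYP-D3(BJ)/def2-SVP in the gas phase.

What number does each further level give for that barrier? The single points open with a 5.0 kcal/mol barrier in electronic energy above the reactant at its lowest located minimum at B3LYP-D3(BJ)/def2-TZVP//B3LYP-D3(BJ)/def2-SVP in the gas phase. Beside it stands a 5.0 kcal/mol barrier in electronic energy above the reactant at its lowest located minimum at B3LYP/6-31G(d)//B3LYP-D3(BJ)/def2-SVP in the gas phase. Then comes a 5.2 kcal/mol barrier in electronic energy above the reactant at its lowest located minimum at M06-2X/6-31G(d)//B3LYP-D3(BJ)/def2-SVP in the gas phase. Next comes a 5.2 kcal/mol barrier in electronic energy above the reactant at its lowest located minimum at M06-2X/6-311+G(d,p)//B3LYP-D3(BJ)/def2-SVP in the gas phase. The series ends with a 4.2 kcal/mol barrier in electronic energy above the reactant at its lowest located minimum at ωB97X-D/def2-TZVP//B3LYP-D3(BJ)/def2-SVP in the gas phase.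

And what does the whole step come to, from the open-chain reactant to the ring? The optimisation level itself has a reaction energy of -40.0 kcal/mol in electronic energy between the separate, relaxed molecules of the two sides at B3LYP-D3(BJ)/def2-SVP in the gas phase. The single points open with a reaction energy of -38.2 kcal/mol in electronic energy between the separate, relaxed molecules of the two sides at B3LYP-D3(BJ)/def2-TZVP//B3LYP-D3(BJ)/def2-SVP in the gas phase. Beside it stands a reaction energy of -42.0 kcal/mol in electronic energy between the separate, relaxed molecules of the two sides at B3LYP/6-31G(d)//B3LYP-D3(BJ)/def2-SVP in the gas phase. Then comes a reaction energy of -50.0 kcal/mol in electronic energy between the separate, relaxed molecules of the two sides at M06-2X/6-31G(d)//B3LYP-D3(BJ)/def2-SVP in the gas phase. Next comes a reaction energy of -46.6 kcal/mol in electronic energy between the separate, relaxed molecules of the two sides at M06-2X/6-311+G(d,p)//B3LYP-D3(BJ)/def2-SVP in the gas phase. The series ends with a reaction energy of -46.5 kcal/mol in electronic energy between the separate, relaxed molecules of the two sides at ωB97X-D/def2-TZVP//B3LYP-D3(BJ)/def2-SVP in the gas phase.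

How far does the barrier of this ring closure stand from its value at the level of the optimisation, one level at a time? Taking the levels in the order used above, going from B3LYP-D3(BJ)/def2-SVP to B3LYP-D3(BJ)/def2-TZVP//B3LYP-D3(BJ)/def2-SVP, in electronic energy in the gas phase, moves the barrier, counted from the reactant at its lowest located minimum, by 0.1 kcal/mol, which counts as about the same. Next, going from B3LYP-D3(BJ)/def2-SVP to B3LYP/6-31G(d)//B3LYP-D3(BJ)/def2-SVP, in electronic energy in the gas phase, moves the barrier, counted from the reactant at its lowest located minimum, by 0.0 kcal/mol, which counts as about the same. For the third single point, going from B3LYP-D3(BJ)/def2-SVP to M06-2X/6-31G(d)//B3LYP-D3(BJ)/def2-SVP, in electronic energy in the gas phase, moves the barrier, counted from the reactant at its lowest located minimum, by 0.3 kcal/mol, which counts as about the same. For the fourth, going from B3LYP-D3(BJ)/def2-SVP to M06-2X/6-311+G(d,p)//B3LYP-D3(BJ)/def2-SVP, in electronic energy in the gas phase, moves the barrier, counted from the reactant at its lowest located minimum, by 0.2 kcal/mol, which counts as about the same. Finally, going from B3LYP-D3(BJ)/def2-SVP to ωB97X-D/def2-TZVP//B3LYP-D3(BJ)/def2-SVP, in electronic energy in the gas phase, moves the barrier, counted from the reactant at its lowest located minimum, by 0.7 kcal/mol, which counts as about the same.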